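Consider first what the drawing itself offers. The nitrile imine partner, `CC(=O)[C:5]#[N+:7][N-:8]C`, carries an acetyl group on C5 and a methyl group on N8; N7 stands between these two atoms, bonded to each, with the positive formal charge on N7 and the negative one on N8. The carbonyl partner, `CO[C@@H](C)[CH:2]=[O:9]`, is an aldehyde: C2 bears a hydrogen and the doubly bonded O9, and the atom next to C2 is a stereocentre with a methoxy group and a methyl group. The product as drawn is `CO[C@@H](C)[C@H:2]1[N:8](C)[N:7]=[C:5](C(C)=O)[O:9]1`. There the acetyl group remains on C5 and the methyl group on N8, and the stereocentre with the methoxy group remains attached to C2. C5 now carries O9 and N7 beside the acetyl group, while C2 carries O9, N8, a hydrogen and that side chain. The product as drawn holds no formal charges.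

The step drawn here, read from left to right, is a 1,3-dipolar cycloaddition of a nitrile imine to a carbonyl group.

Two bonds form, C5-O9 and N8-C2. The product holds a ring of five atoms, in the sequence O9, C2, N8, N7, C5. In that ring O9-C2 drops to a single bond, and C5-N7 is drawn as a double bond, where the nitrile imine has it triple. The drawing leaves three matters open: where the transition state lies, how high it stands, and how far the forming bonds have come there.

What follows is electronic energy at B3LYP-D3(BJ)/def2-SVP in the gas phase, with each barrier counted from the complex of the two partners, wherever nothing else is named. By bond order is meant the Wiberg bond order in the IAO basis.

The distances to read are those of the pairs that become bonded, C5 with O9 and N8 with C2. At 1% of the stretch of the path in which the bonds change, the electronic energy at B3LYP-D3(BJ)/def2-SVP in the gas phase is 4.7 kcal/mol above the complex of the two partners, with C5-O9 at 2.83 Å (bond order 0.02), N8-C2 at 2.48 Å (0.08).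

Where along this stretch does the transition state lie? The transition state comes at 51% of the stretch of the path in which the bonds change.

How high is it? The calculation gives a 9.4 kcal/mol barrier at B3LYP-D3(BJ)/def2-SVP in the gas phase, in electronic energy, above the complex of the two partners. Beside it stands a 10.7 kcal/mol barrier at ωB97M-V/def2-TZVP//B3LYP-D3(BJ)/def2-SVP in the gas phase, in electronic energy, above the complex of the two partners.

How far have the forming bonds come by then? Early or late is judged here by the bond orders: on average the two forming bonds have come 26% of their way at the transition state (early under 40%, late over 60%), which makes it early; the place on the way, in per cent of the stretch, is a second measure. The path has a single stage.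

Beyond the transition state the pairs to read are again C5 with O9 and N8 with C2. At 74% of the stretch of the path in which the bonds change, the electronic energy at B3LYP-D3(BJ)/def2-SVP in the gas phase is 0.1 kcal/mol above the complex of the two partners, with C5-O9 at 1.86 Å (bond order 0.56), N8-C2 at 1.81 Å (0.66). The path goes on beyond the point at 74% of that stretch: the energy there is still 41.8 kcal/mol above the minimum at the product end of the path. The step as drawn has a reaction energy of -41.7 kcal/mol at B3LYP-D3(BJ)/def2-SVP in the gas phase, in electronic energy, between the minima at the two ends of the path.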